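`CC(C)CC[CH2:5][c:7]1[n:4][o:9][c:6](=O)[o:2]1`

Start with what the drawing itself shows, and trust nothing else yet. The ring has five members: C7, N4, O9, C6 and O2. C7 bears the alkyl chain, joined through its methylene end C5, and it is bonded to N4 and O2 in the ring. N4 carries no group of its own and is bonded to O9. C6 sits between O9 and O2 and bears a carbonyl oxygen. Two further methylene groups lead from C5 to a carbon with two methyl groups, and that far end of the chain has no bond in the change.

The reaction as drawn is `CC(C)CC[CH2:5][c:7]1[n:4][o:9][c:6](=O)[o:2]1>>CC(C)CC[CH2:5][N:4]=[C:7]=[O:2].O=[C:6]=[O:9]`.

The step drawn here, read from left to right, is a loss of carbon dioxide from a dioxazolone to an isocyanate (the Lossen type).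

Read the two sides against each other. C5-N4 forms. C5-C7 breaks, N4-O9 breaks and C6-O2 breaks. C7-O2 rises to a double bond and O9-C6 rises to a double bond. The ring is gone on the right-hand side: C6 and O9 end up in `O=C=O`, while C5, N4, C7 and O2 end up in `CC(C)CCCN=C=O`.

What could be said from these structures alone? The forecaster reasoned that N4-O9 was the weak link of the ring. It expected the stretching of this bond to be the opening event. The forecaster argued that the shift of C5 from C7 to N4 would come as a consequence of that stretching. It expected a single transition state in the middle of the path. The forecaster pictured a shallow region behind the transition state and expected the descent to run in two stages. The forecaster argued that the barrier should be that of a thermal decomposition of a weak heteroatom bond, assisted by fragmentation to a very stable small molecule.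

Those are claims, and each one needs a number. Two conventions have to be fixed beforehand. For heights, barriers are counted from the minimum at the reactant end of the path; unless something else is named they are given in electronic energy, in the gas phase, at B3LYP-D3(BJ)/def2-SVP. For the state of a bond, the bond orders are of Wiberg's kind, in the IAO basis.

The first thing to settle is where the atoms stand at the low end of the climb. Where are the four bonds that form or break near the start of the stretch in which they change? 2% into the stretch of the path in which the bonds change, the electronic energy at B3LYP-D3(BJ)/def2-SVP in the gas phase stands at 7.8 kcal/mol above the minimum at the reactant end of the path; C5-N4 is 2.41 Å long (bond order 0.01), C5-C7 is 1.51 Å long (1.00), N4-O9 is 1.47 Å long (0.93), C6-O2 is 1.56 Å long (0.79).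

Next comes the summit. Where on this stretch does it lie? The transition state comes at 39% of the stretch of the path in which the bonds change.

And how high is it? The climb to the saddle point comes out as a barrier of 38.3 kcal/mol in electronic energy above the minimum at the reactant end of the path at B3LYP-D3(BJ)/def2-SVP in the gas phase. Beside it stands a barrier of 42.0 kcal/mol in electronic energy above the minimum at the reactant end of the path at ωB97M-V/def2-TZVP//B3LYP-D3(BJ)/def2-SVP in the gas phase.

On the height of the barrier, the blind forecast of 33.0 kcal/mol for the barrier in electronic energy above the minimum at the reactant end of the path at B3LYP-D3(BJ)/def2-SVP in the gas phase was 5.3 kcal/mol too low.

As to the place of the saddle point among the bond changes, the blind forecast that the transition state would be central holds: judged by how far the bond changes have come, the transition state is central.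

A sceptic wants this broken down bond by bond, so compare the ring with the chain. On the two sides of the molecule, N4-O9 is further along than C5-N4 at the transition state, and at the transition state, C5-C7 is less advanced than C6-O2.

Do the bonds change together or one after the other? The measure to ask for is the place on the path where each bond reaches its midpoint. In the ring, C6-O2 is half changed at 18% of the stretch of the path in which the bonds change, and N4-O9 is half changed at 31% of that stretch. At the chain, C5-C7 is half changed at 60% of that stretch, and C5-N4 is half changed at 66% of that stretch. The forecaster's guess that the stretching of N4-O9 would be the opening event does not hold: C6-O2 reaches its midpoint before N4-O9.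

Now the sequence: the blind forecast that N4-O9 would change before C5-C7 along the path holds: along the path N4-O9 changes before C5-C7. For a further pair, along the path C6-O2 changes before C5-C7.

What is left to look at is C5, placed between C7 and N4 on the far side of the saddle point. 51% into the stretch of the path in which the bonds change, the electronic energy at B3LYP-D3(BJ)/def2-SVP in the gas phase stands at 34.3 kcal/mol above the minimum at the reactant end of the path; C5-N4 is 2.09 Å long (bond order 0.30), C5-C7 is 1.64 Å long (0.65), N4-O9 is 2.14 Å long (0.13), C6-O2 is 2.34 Å long (0.08).

The point at 51% of that stretch is not the path's end: its energy stands 78.2 kcal/mol above the minimum at the product end of the path.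

The step has a reaction energy in electronic energy between the minima at the two ends of the path at B3LYP-D3(BJ)/def2-SVP in the gas phase that comes to -43.9 kcal/mol.

How many stages does the path have? The blind forecast that the path would run in two stages does not hold: the path has a single stage.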